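`c1cc([C@@H:1]2[CH:6]=[CH:9][CH2:8][CH:7]=[CH:5]2)ccn1>>c1cc(-[c:1]2[cH:6][cH:9][cH:8][cH:7][cH:5]2)ccn1.[H][H]`

`FC(F)[C@@H:1]1[CH:6]=[CH:9][CH2:8][CH:7]=[CH:5]1>>FC(F)[c:1]1[cH:6][cH:9][cH:8][cH:7][cH:5]1.[H][H]`

As drawn, from left to right, either reaction is a loss of dihydrogen from a cyclohexa-1,4-diene to an arene.

The 4-pyridyl member and the difluoromethyl member share one core: a six-membered carbon ring with two double bonds, C6-C9 and C7-C5. Going round the ring, C1 stands between C5 and C6, and C8 stands between C7 and C9, straight across the ring from C1. C8 carries two hydrogens, one of them H8, and no other group. C1 carries one hydrogen, H1, and one substituent. In both members the H1-C1 bond breaks, the C8-H8 bond breaks, and a new H1-H8 bond forms. The substituent is the one thing that is changed. In the 4-pyridyl member it is a pyridine ring, six atoms with one nitrogen, bonded to C1 through the carbon opposite that nitrogen. In the difluoromethyl member it is a single carbon bearing two fluorines and one hydrogen, bonded to C1. Either way the group stands directly on C1, an atom that gives up a bond, and none of the group's own bonds forms or breaks as drawn. The products are dihydrogen and a benzene ring, with the 4-pyridyl group or the difluoromethyl group still on C1.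

A barrier means, for both members, the height above the reactant at its lowest located minimum; one set of geometries, from the gas phase, serves both media; two barriers that lie 1.0 kcal/mol or less apart count as too close to call; the barriers are told in electronic energy, all of them at B3LYP-D3(BJ)/def2-SVP. The 4-pyridyl member's barrier stands at 45.3 kcal/mol and the difluoromethyl member's at 47.9 kcal/mol in the gas phase, a gap of 2.6 kcal/mol with the 4-pyridyl member as the lower. In a conductor-like polarizable continuum model of acetonitrile the calculation gives 45.1 kcal/mol for the 4-pyridyl member and 47.2 kcal/mol for the difluoromethyl member; between the two lies a gap of 2.1 kcal/mol, the 4-pyridyl member being the lower. The barriers move by -0.2 kcal/mol for the 4-pyridyl member and by -0.7 kcal/mol for the difluoromethyl member between the gas phase and the conductor-like model of acetonitrile: the gap (the difluoromethyl member's barrier less the 4-pyridyl member's) goes from +2.6 kcal/mol to +2.1 kcal/mol and so moves by 0.5 kcal/mol. Among 107 counted pairs that 71 reactions of the class form, a barrier's move has a median size of 0.3 kcal/mol, a gap's move one of 0.1 kcal/mol, and eight of ten gaps move by no more than 0.2 kcal/mol; counted over the 45 pairs whose gap is called in the gas phase: the same order in the conductor-like model of acetonitrile in 44, the other order in none, too close to call in 1; this pair is among those counted. When a further pair of the class is taken up, the gap in the gas phase carries over to the conductor-like model of acetonitrile as it is, within 0.2 kcal/mol in eight cases of ten; the barriers themselves move at least twice as far: 0.3 kcal/mol in the median against 0.1 kcal/mol; these numbers are on the change of medium alone, not on how true the continuum model is. For this pair the gap's move is 0.5 kcal/mol: beyond the 0.2 kcal/mol of eight in ten; the pair's order holds: the 4-pyridyl member has the lower barrier in the gas phase and in the conductor-like model of acetonitrile.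

How often such an estimate holds was counted on some computed cases of the class; for further cases it may hold less often.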